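`[CH3:9][OH:4].N#Cc1cccc([C:6](C(F)(F)F)=[O:2])c1`

H9-C6 and H4-O2 have to form, and H9-C9 and O4-H4 have to break, in `[CH3:9][OH:4].N#Cc1cccc([C:6](C(F)(F)F)=[O:2])c1>>[CH2:9]=[O:4].N#Cc1cccc([C@@H:6](C(F)(F)F)[OH:2])c1`. The step drawn here, read from left to right, is an uncatalysed transfer of two hydrogens from an alcohol to a carbonyl group.

The alcohol is methanol, `[CH3:9][OH:4]`: C9 is its one carbon and carries three hydrogens, H9 among them, and O4 carries H4. The carbonyl partner is the ketone `N#Cc1cccc([C:6](=[O:2])C(F)(F)F)c1`. Its carbonyl carbon C6 is double-bonded to O2 and carries two groups, a trifluoromethyl group and a six-membered benzene ring. That ring bears a cyano group meta to C6. In the ketone neither C6 nor O2 carries a hydrogen. H9 passes from C9 to C6, and H4 passes from O4 to O2. The alcohol ends as formaldehyde, `[CH2:9]=[O:4]`, where C9 has two hydrogens and C9-O4 rises to a double bond. On the ketone side C6-O2 drops to a single bond, and O2 becomes a hydroxyl oxygen bearing the former H4. The product on that side is the alcohol `N#Cc1cccc([C@H:6]([OH:2])C(F)(F)F)c1`, whose C6 carries four different groups: the former H9, the hydroxyl group, the trifluoromethyl group and the ring. C6 is a stereocentre there, drawn as one of its two mirror forms.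

A barrier is counted from the separated molecules; no structure was relaxed in a solvent model: each such model acts on the gas-phase geometries as they are; one level serves throughout, B3LYP-D3(BJ)/def2-SVP, and the energies are electronic. For this step the calculation gives a barrier of 20.5 kcal/mol in the gas phase and of 21.8 kcal/mol in a conductor-like polarizable continuum model of toluene, and the shift is +1.3 kcal/mol. In the class as counted, 249 steps, the shift of the barrier has +1.4 kcal/mol as its median and +1.0 kcal/mol to +1.7 kcal/mol as the span of eight in ten; this step, itself counted, lies within that span. Turning to a further step of this class, the barrier in the conductor-like model of toluene is estimated as the one in the gas phase plus 1.4 kcal/mol, the margin being 0.4 kcal/mol (so far does the span reach from its median); the margin is as wide as the shift scatters in the class and says nothing of a model's accuracy. With this step's own numbers the rule reads 20.5 kcal/mol plus 1.4 kcal/mol, or 21.9 kcal/mol, and the calculation in the conductor-like model of toluene has 21.8 kcal/mol, so that 0.1 kcal/mol lies between the two, inside the margin; had nothing been added, 1.3 kcal/mol would lie between the two. On the same geometries the more reliable ωB97M-V/def2-TZVP gives this step a gas-phase barrier of 29.6 kcal/mol.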